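I start with what is drawn. One molecule is `C[N-:1][N+:3]#[C:7]C(F)(F)F`. N1 carries a methyl group and a formal minus charge. N3 stands in the middle with a formal plus charge. C7 is triply bonded to N3 and carries the trifluoromethyl group. The other molecule is `C/[CH:8]=[CH:2]/CO`. C8 and C2 are joined by a double bond, drawn trans. C8 carries a methyl group. C2 carries a hydroxymethyl group.

Now the fork. N1, N3 and C7 form a chain, and its two ends, N1 and C7, must each find a carbon of the double bond. There are two carbons on offer, so there are two ways to pair them. I write both down.

Path 1 pairs C7 with C8 and N1 with C2: `C[N-:1][N+:3]#[C:7]C(F)(F)F.C/[CH:8]=[CH:2]/CO>>C[N:1]1[N:3]=[C:7](C(F)(F)F)[C@H:8](C)[C@H:2]1CO`. Here C7-C8 forms and N1-C2 forms.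

Path 2 swaps the partners: `C[N-:1][N+:3]#[C:7]C(F)(F)F.C/[CH:8]=[CH:2]/CO>>C[N:1]1[N:3]=[C:7](C(F)(F)F)[C@H:2](CO)[C@H:8]1C`. Here C7-C2 forms and N1-C8 forms.

On both paths C8-C2 drops to a single bond and N3-C7 drops to a double bond. In the drawn product of either path the ring has five atoms: N1, N3, C7, C8 and C2. At the transition state of each path the reacting atoms form a ring of five atoms as well. The difference lies in the neighbours. Path 1 puts the hydroxymethyl-bearing carbon beside N1. Path 2 puts it beside C7.

Which pairing should have the lower barrier? The forecaster reasoned that the choice would be close and would be settled by second-order effects. It thought that the methyl group would donate a little more than the hydroxymethyl group. It reasoned that this small orbital bias would favour C7 attaching to C2. The forecaster argued that C2 beside N1 would keep the trifluoromethyl group and the hydroxymethyl group apart. It reasoned that the free hydroxyl could reach toward N1 at the transition state of path 1. A directing contact of that kind should give path 1 a stabilisation that path 2 could not match. The forecaster expected that these two effects would outweigh the bias and that path 1 would have the lower barrier.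

Barriers are counted from the separated molecules; unless something else is named they are given in electronic energy, in the gas phase, at ωB97M-V/def2-TZVP//B3LYP-D3(BJ)/def2-SVP. On the barrier question, the blind forecast that path 1 would have the lower barrier does not hold: the barrier in electronic energy above the separated molecules at ωB97M-V/def2-TZVP//B3LYP-D3(BJ)/def2-SVP in the gas phase on path 2, 5.1 kcal/mol, and that on path 1, 4.6 kcal/mol, are about the same.

Now I walk each path to its saddle point. I want two things for each new bond: its length and how far it has come. By bond order is meant the Wiberg bond order in the IAO basis, at B3LYP-D3(BJ)/def2-SVP.

I start with path 1. Its saddle point shows lengths of 2.21 Å for C7-C8 and 2.71 Å for N1-C2 at the transition state of path 1. C7-C8 has made 27% of its change in bond order, and N1-C2 has made 16% of its change in bond order.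

Path 2 gets the same two questions, with the partners swapped. The optimised structure has lengths of 2.29 Å for C7-C2 and 2.62 Å for N1-C8 at the transition state of path 2. C7-C2 has made 24% of its change in bond order, and N1-C8 has made 15% of its change in bond order.

Where along the reaction do these saddle points stand? The transition state is early in both paths.

Now I set the two barriers side by side. The barrier in electronic energy above the separated molecules at ωB97M-V/def2-TZVP//B3LYP-D3(BJ)/def2-SVP in the gas phase of path 1 and that of path 2 lie 0.5 kcal/mol apart, which counts as about the same. Path 1 and path 2 lie too close to name a winner.

The two products come next. The reaction energy in electronic energy between the separate, relaxed molecules of the two sides at ωB97M-V/def2-TZVP//B3LYP-D3(BJ)/def2-SVP in the gas phase on path 2, -77.4 kcal/mol, and that on path 1, -77.9 kcal/mol, are about the same.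

One last check on the barriers: the barrier in electronic energy above the separated molecules at B3LYP-D3(BJ)/def2-SVP in the gas phase on path 2, -0.2 kcal/mol, is higher than that on path 1, -2.2 kcal/mol.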